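In `C[Si](C)(C)[C-:2]([CH:4]=[CH2:6])[N+:3](C)=[CH2:8]>>C[Si](C)(C)[C:2]1=[CH:4][CH2:6][CH2:8][N:3]1C`, C2 carries the formal negative charge and three groups: a trimethylsilyl group, a vinyl group and the nitrogen N3. As drawn, from left to right, this step is a 1,5-electrocyclisation of a C-vinyl azomethine ylide. N3 carries the formal positive charge, a methyl group and a double bond to C8, a methylene end. The vinyl group on C2 is made up of C4, which bears one hydrogen, and C6, a second methylene end. The reactant is an open chain of five heavy atoms in the sequence C8, N3, C2, C4, C6, and C8 and C6 stand at its two ends. On the product side, C8-C6 is the one new bond. No bond breaks. C2-C4 rises to a double bond. C4-C6 drops to a single bond, and N3-C8 drops to a single bond. The product is an uncharged isomer of the reactant, a five-membered ring of one nitrogen and four carbons. In it, C6 and C8 are neighbouring methylene groups of the ring; N3, which bears the methyl group, has no formal charge, and neither has C2, which bears the trimethylsilyl group.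

By reaction energy is meant the difference between the reactant and the product, each at its lowest located minimum; the geometries come from B3LYP-D3(BJ)/def2-SVP and stay the same at both levels; all energies are electronic energies in the gas phase. The reaction energy of this step is -43.6 kcal/mol at M06-2X/def2-TZVP, -47.3 kcal/mol at ωB97M-V/def2-TZVP, a shift of -3.7 kcal/mol. For this class (124 counted steps), the median shift is -3.5 kcal/mol, with eight of ten between -4.4 kcal/mol and -2.1 kcal/mol; this step is among those counted and lies inside that span. On a further step of the class, the estimate of the reaction energy at ωB97M-V/def2-TZVP is the value at M06-2X/def2-TZVP less 3.5 kcal/mol, give or take 1.4 kcal/mol, that span's farthest reach from its median; it is the shift's spread that the margin measures: how near either level comes to the true value is another matter. For this step the rule yields -43.6 kcal/mol less 3.5 kcal/mol, that is -47.1 kcal/mol, where ωB97M-V/def2-TZVP gives -47.3 kcal/mol, 0.2 kcal/mol away, inside the margin.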